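Which bonds change in `O=C(C(F)(F)F)[C:6]#[N+:2][S-:8].CN(C)C(=O)[C:1]#[N:9]>>CN(C)C(=O)[c:1]1[s:8][n:2][c:6](C(=O)C(F)(F)F)[n:9]1`, how far does its barrier move between two kinds of calculation, and what is to be allowed for on a next step of the same class? Two bonds have to be made, C6-N9 and S8-C1, and no bond has to be broken outright: C6-N2 and N9-C1, each drawn triple in its reactant, are both kept as ring bonds of the product. As drawn, from left to right, this step is a 1,3-dipolar cycloaddition of a nitrile sulfide to a nitrile.

The nitrile sulfide is `O=C(C(F)(F)F)[C:6]#[N+:2][S-:8]`. Its three-atom chain runs C6, N2, S8. C6 is joined to N2 by a triple bond, N2 carries the formal positive charge, and S8, the terminal atom, carries the formal negative charge and bears no other group. C6 also bears a carbonyl carbon, and that carbon bears a trifluoromethyl group, which makes the substituent at this end a trifluoroacetyl group. The nitrile is `CN(C)C(=O)[C:1]#[N:9]`. C1 is joined to N9 by a triple bond, N9 is terminal and bears no group, and C1 bears the carbonyl carbon of a dimethylamide group. The two ends of the chain, C6 and S8, are the atoms that take up the nitrile: C6 bonds to the nitrogen N9, and S8 bonds to the carbon C1. N2, the middle atom of the chain, takes no new bond. The product `CN(C)C(=O)[c:1]1[s:8][n:2][c:6](C(=O)C(F)(F)F)[n:9]1` has one new five-membered ring, closed by C6-N9 and S8-C1, and carries no formal charge as drawn. In it C1 bears the dimethylamide group, C6 bears the trifluoroacetyl group, and S8 and N9 bear no substituent.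

The geometries come from B3LYP-D3(BJ)/def2-SVP; the barriers, electronic energies in the gas phase, count from the separated molecules. Between M06-2X/def2-TZVP and ωB97M-V/def2-TZVP this step's barrier moves by -1.8 kcal/mol: from 7.7 kcal/mol to 5.9 kcal/mol. The class's own record, 30 steps computed alike: a median move of -1.8 kcal/mol, eight of ten from -1.9 kcal/mol to -1.0 kcal/mol: this step lies inside that span. The barrier at M06-2X/def2-TZVP with the class's median added came within 0.8 kcal/mol of the barrier at ωB97M-V/def2-TZVP in eight of ten or more of these steps: allow for as much on a next step of the class. For this step the sum is 5.9 kcal/mol and the barrier at ωB97M-V/def2-TZVP 5.9 kcal/mol: 0.0 kcal/mol apart, within the allowance; without the median added the miss is 1.8 kcal/mol; this step is one of the 30 steps counted.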